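Let me take the step as drawn: `CC(=O)/[CH:7]=[N+:4](\C)[CH2-:1].C[C:9]([N+](=O)[O-])=[CH2:6]>>CC(=O)[C@@H:7]1[N:4](C)[CH2:1][C@:9](C)([N+](=O)[O-])[CH2:6]1`. The forecaster's first thought was that the two carbon ends around N4 should be unequal. C1 is a methylene end with a formal negative charge. N4 carries a methyl group and a formal positive charge. C7 bears the acetyl group. The forecaster reasoned that C1 should be the strongly nucleophilic site. It reasoned that the acetyl group should draw charge away from C7.

Then the alkene. C9 bears a methyl group and a nitro group. C6 is the open terminal carbon. The forecaster thought the nitro group should make C6 the electrophilic position. It expected C9 to end up as a quaternary center.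

I note what the drawing demands. Two bonds form: C7-C6 and C1-C9. C6-C9 and N4-C7 each drop to a single bond. The drawn product holds a five-membered ring.

The forecaster expected the two forming bonds to develop unevenly. It expected C7-C6 to be the shorter of the two at the transition state. It expected C1-C9 to stay longer because that bond must form at the substituted C9. The forecaster reasoned that so reactive a pair should have a low barrier. It thought the substituents on C9 should lift that barrier somewhat. It expected an early transition state with both new bonds still long.

That is the forecast. Now I name the step and the players. The step drawn here, read from left to right, is a 1,3-dipolar cycloaddition of an azomethine ylide to an alkene. Partner A is `[CH2-:1]/[N+:4](C)=[CH:7]/C(C)=O`, which bears C1, N4 and C7, and partner B is `[CH2:6]=[C:9](C)[N+](=O)[O-]`, which bears C6 and C9.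

From here on I work from the calculation, one item at a time. I start with the saddle point itself. The optimised structure has a single imaginary frequency of 268i cm-1. Along the path the bonds change in one stage. The transition state is endo, with the acetyl carbonyl group s-cis to the reacting N4-C7 double bond. What moves in that mode? C7-C6 makes up 58% of the stretching of the two forming bonds in the imaginary mode. C1-C9 makes up 42% of the stretching of the two forming bonds in the imaginary mode.

Now the geometry, bond by bond. The saddle point has C7-C6 measuring 2.26 Å at the transition state. The forecast of 2.20 Å for C7-C6 is 0.06 Å shorter than the calculated value and counts as a hit. I move to the other forming bond. The same structure has C1-C9 measuring 2.49 Å. The forecast of 2.48 Å for C1-C9 is 0.01 Å shorter than the calculated value and counts as a hit. For scale I look at the product: C7-C6 measuring 1.56 Å at the product end of the path and C1-C9 measuring 1.56 Å.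

Next I ask which way charge moves between the partners. I begin with the frontier orbitals. Partner A has the HOMO of partner A at -5.2 eV at B3LYP-D3(BJ)/def2-SVP and the LUMO of partner A at -1.5 eV at B3LYP-D3(BJ)/def2-SVP. Partner B has the HOMO of partner B at -8.1 eV at B3LYP-D3(BJ)/def2-SVP and the LUMO of partner B at -2.5 eV at B3LYP-D3(BJ)/def2-SVP. I pair them across the two molecules. The gap from the HOMO of partner B to the LUMO of partner A at B3LYP-D3(BJ)/def2-SVP, 6.6 eV, is larger than the gap from the HOMO of partner A to the LUMO of partner B at B3LYP-D3(BJ)/def2-SVP, 2.7 eV.

I fix the convention before I count charge: charges are IAO charges and bond orders are Wiberg bond orders in the IAO basis, at B3LYP-D3(BJ)/def2-SVP. Partner A has given up 0.25 e of charge at the transition state, and partner B has taken up 0.25 e of charge at the transition state. I check the atoms one by one. At the end of partner A that bears the methylene, I find C1 with a charge of -0.24 e at the reactant end of the path and C1 with a charge of -0.20 e at the transition state. At its acetyl end I find C7 with a charge of -0.22 e at the reactant end of the path and C7 with a charge of -0.16 e at the transition state. On partner B the terminal carbon shows C6 with a charge of -0.25 e at the reactant end of the path and C6 with a charge of -0.27 e at the transition state. Its neighbour shows C9 with a charge of 0.04 e at the reactant end of the path and C9 with a charge of 0.00 e at the transition state.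

Now the energies. Unless something else is named, an energy here is an electronic energy at ωB97M-V/def2-TZVP on geometries from B3LYP-D3(BJ)/def2-SVP in the gas phase and a barrier is counted from the separated molecules. What do the two molecules pay to reach their saddle-point shapes? The electronic distortion energy of partner A at B3LYP-D3(BJ)/def2-SVP in the gas phase, 7.6 kcal/mol, and that of partner B, 7.0 kcal/mol, are about the same. Against that cost stands an electronic interaction energy of -21.9 kcal/mol between the two distorted partners at the transition state at B3LYP-D3(BJ)/def2-SVP in the gas phase. The whole step comes out with a -63.7 kcal/mol reaction energy between the separate, relaxed molecules of the two sides, in electronic energy at ωB97M-V/def2-TZVP//B3LYP-D3(BJ)/def2-SVP in the gas phase.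

Now the climb. The calculation gives a barrier of 3.8 kcal/mol above the complex of the two partners, in electronic energy at ωB97M-V/def2-TZVP//B3LYP-D3(BJ)/def2-SVP in the gas phase. The second reference gives a barrier of -3.2 kcal/mol above the separated molecules, in electronic energy at ωB97M-V/def2-TZVP//B3LYP-D3(BJ)/def2-SVP in the gas phase. The blind forecast of 9.0 kcal/mol for the barrier in electronic energy above the separated molecules at ωB97M-V/def2-TZVP//B3LYP-D3(BJ)/def2-SVP in the gas phase lies 12.2 kcal/mol over the calculated value. The separated molecules first bind to a complex that lies 7.0 kcal/mol below them; the saddle point lies above that complex and below the separated molecules: hence the minus sign.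

One question is left: where on the path does the saddle point stand? I read the bond orders there. The forming bonds stand at a C7-C6 bond order of 0.34 at the transition state and a C1-C9 bond order of 0.20. Inside the partners I see a C6-C9 bond order of 1.51 and a C1-N4 bond order of 1.46. Now the progress of each new bond: C7-C6 has covered 31% of the way to its product bond order, and C1-C9 has covered 18% of the way to its product bond order. The two forming bonds have made 24% of their change in bond order on average. The blind forecast that the transition state would be early holds: the transition state is early.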